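I start where the forecaster started. It saw the structures, the bonds that change, the level, the medium and what was asked. It saw no number of the calculation. I take the same seat and look at the step as drawn: `COC(=O)[C@:3]12[C@](C)(C(C)=O)C[C@H:1]([CH:7]=[N:2]1)[N:5]=[N:8]2>>COC(=O)[C:3]1=[N:2][CH:7]=[CH:1]C[C@@]1(C)C(C)=O.[N:5]#[N:8]`. As drawn, from left to right, this step is a retro-Diels-Alder loss of dinitrogen from the bicyclic adduct of an azine and an alkene.

I read the left side atom by atom. C3 carries the ester group and has bonds to N2 and N8. The next ring carbon carries a methyl group and an acetyl group. A methylene group links that carbon to C1. C1 has bonds to N5 and C7. C7 is double-bonded to N2. N5 and N8 are joined by a double bond, and they bridge C1 and C3.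

Now the right side. What must change to get there? C3-N8 breaks. N5-C1 breaks. Two bonds break, and the bridge leaves as dinitrogen. N8-N5 rises to a triple bond. C3-N2 rises to a double bond. C1-C7 rises to a double bond. C7-N2 drops to a single bond. The product keeps a six-membered ring. I commit to that reading and go on.

What did the forecaster make of this? The forecaster reasoned that both bonds would have to stretch before the triple bond and the new double bond pay back, and that this would cost energy at the top of the path. The forecaster thought that the ester group could delocalize the character developing at C3. It reasoned that the bond to such a substituted centre would be the weaker one. C1 was thought to have help from C7 alone. The forecaster expected C3-N8 to be the more advanced bond at the transition state. N5-C1 was expected to lag somewhat, yet it should still stretch clearly. The forecaster concluded that the transition state would be central.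

I turn to the calculation, one bond at a time. The bridge bond on C3 comes up now. The optimised structures have C3-N8 measuring 1.54 Å at the reactant end of the path and C3-N8 measuring 1.88 Å at the transition state. The forecast of 2.10 Å for C3-N8 came out 0.22 Å too long.

Now the bridge bond at the opposite end. Here the computed structures give N5-C1 measuring 1.51 Å at the reactant end of the path and N5-C1 measuring 1.74 Å at the transition state. The forecast of 1.90 Å for N5-C1 came out 0.16 Å too long.

How high is the pass? Energies are given in electronic energy at ωB97M-V/def2-TZVP//B3LYP-D3(BJ)/def2-SVP in the gas phase, unless something else is named, and a barrier is counted from the minimum at the reactant end of the path. With the saddle point and the minima on both sides kept as optimised at B3LYP-D3(BJ)/def2-SVP, the barrier in electronic energy above the minimum at the reactant end of the path in the gas phase comes to 5.1 kcal/mol at B3LYP-D3(BJ)/def2-SVP, 7.4 kcal/mol at M06-2X/def2-TZVP, 9.9 kcal/mol at ωB97X-D/def2-SVP, 8.7 kcal/mol at ωB97X-D/def2-TZVP and 8.9 kcal/mol at ωB97M-V/def2-TZVP. The blind forecast of 27.0 kcal/mol for the barrier in electronic energy above the minimum at the reactant end of the path at ωB97M-V/def2-TZVP//B3LYP-D3(BJ)/def2-SVP in the gas phase came out 18.1 kcal/mol too high.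

What does the whole step come to? The two ends of the path are separated by a reaction energy in electronic energy between the minima at the two ends of the path at ωB97M-V/def2-TZVP//B3LYP-D3(BJ)/def2-SVP in the gas phase that comes to -40.3 kcal/mol.

Next I put a continuum around the molecule. Going from the gas phase to the SMD (solvation model based on density) continuum model of toluene at B3LYP-D3(BJ)/def2-SVP, in electronic energy, raises the barrier, counted from the reactant at its lowest located minimum, by 1.3 kcal/mol. Going from the gas phase to the SMD (solvation model based on density) continuum model of acetonitrile at B3LYP-D3(BJ)/def2-SVP, in electronic energy, raises the barrier, counted from the reactant at its lowest located minimum, by 2.4 kcal/mol.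

One question remains: how far have the bonds come at the top? Charges are IAO charges and bond orders are Wiberg bond orders in the IAO basis, at B3LYP-D3(BJ)/def2-SVP. The two breaking bonds show a C3-N8 bond order of 0.54 at the transition state and an N5-C1 bond order of 0.65. Around the ring and the bridge I read a C3-N2 bond order of 1.25, an N8-N5 bond order of 2.31 and a C1-C7 bond order of 1.17. Between C7 and N2 stands a C7-N2 bond order of 1.63. C3-N8 has made 40% of its change in bond order. N5-C1 has made 30% of its change in bond order. On average the two breaking bonds stand at 35% of their change in bond order. The pair shows a synchronicity of 0.86 at the transition state. Along the path the bonds change in one stage. As for the look of the transition state, the blind forecast that the transition state would be central does not hold: the transition state is early.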